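One group is changed and nothing else. The isopropoxy member is `CC(C)O/[CH:7]=[CH:5]\[CH2:3][O:8][C:2]#[N:9]`, the trifluoroacetyl member is `O=C(C(F)(F)F)/[CH:7]=[CH:5]\[CH2:3][O:8][C:2]#[N:9]`, and the group that differs stands on C7. Any claim about that group has to wait for one plain fact: what does C7 do in the reaction? The step, drawn for the isopropoxy member, is `CC(C)O/[CH:7]=[CH:5]\[CH2:3][O:8][C:2]#[N:9]>>CC(C)O[C@@H:7]([CH:5]=[CH2:3])[N:9]=[C:2]=[O:8]`; the trifluoroacetyl member undergoes the same change of bonds. Read off the drawing, N9-C7 forms and O8-C3 breaks, C5-C7 drops to a single bond, C2-N9 drops to a double bond, and C3-C5 and C2-O8 each rise to a double bond. The reacting atoms form a ring of six atoms at the transition state. The changed group sits directly on an atom that gains a bond, the new one to N9.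

Two things are open. How high is the barrier with each group on C7? And what, if anything, differs at the transition state? An energy needs its terms stated. The level is ωB97M-V/def2-TZVP//B3LYP-D3(BJ)/def2-SVP in the gas phase, the energies are given in electronic energy and a barrier is counted from the reactant at its lowest located minimum, unless something else is named. For the change on C7, from the isopropoxy member to the trifluoroacetyl member the barrier in electronic energy above the reactant at its lowest located minimum at ωB97M-V/def2-TZVP//B3LYP-D3(BJ)/def2-SVP in the gas phase goes up by 9.1 kcal/mol, from 13.1 kcal/mol to 22.2 kcal/mol.

A barrier by itself names no bond. Looking inside each transition state takes two definitions: by bond order is meant the Wiberg bond order in the IAO basis, by charge the IAO charge, at B3LYP-D3(BJ)/def2-SVP. The group stands on C7. The bond to ask about next is N9-C7, the one that ends on that carbon. How far has it come? The share of its change in bond order that N9-C7 has made at the transition state of the trifluoroacetyl member, 17%, is larger than that at the transition state of the isopropoxy member, 9%. Then the breaking bond: does O8-C3 differ between the members? The two members are about the same in the share of its change in bond order that O8-C3 has made and the charge on C3, all at the transition state. Within each member, which of the two bonds is further along? At the transition state of the isopropoxy member, N9-C7 is less advanced than O8-C3, and at the transition state of the trifluoroacetyl member, N9-C7 is less advanced than O8-C3. And where on the path do the two transition states stand? The transition state is early in both members.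

The end of the step needs checking too: where does each member arrive? The reaction energy in electronic energy between the reactant and the product, each at its lowest located minimum at ωB97M-V/def2-TZVP//B3LYP-D3(BJ)/def2-SVP in the gas phase for the trifluoroacetyl member, -24.4 kcal/mol, is lower than that for the isopropoxy member, -23.0 kcal/mol.

That leaves the charges on the reacting atoms, taken one at a time. What sits on C7, the carbon carrying the changed group? The charge on C7 at the transition state of the trifluoroacetyl member, -0.08 e, is more negative than that at the transition state of the isopropoxy member, 0.19 e. O8 is the atom that parts from C3. What charge does it carry? The charge on O8 at the transition state of the trifluoroacetyl member, -0.34 e, is more positive than that at the transition state of the isopropoxy member, -0.41 e. And N9, the atom that bonds to C7? The charge on N9 at the transition state of the trifluoroacetyl member, -0.39 e, is more positive than that at the transition state of the isopropoxy member, -0.46 e. Does the charge on N9 at the transition state go along with the barrier in this pair? In this pair the lower barrier in electronic energy above the reactant at its lowest located minimum at ωB97M-V/def2-TZVP//B3LYP-D3(BJ)/def2-SVP in the gas phase goes with the more negative charge on N9 at the transition state.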